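The question is how high the barrier of the step `[BH3-:3][NH3+:7].C[C@H](c1c(F)c(F)c(F)c(F)c1F)[CH:5]=[O:9]>>[BH2:3][NH2:7].C[C@H](c1c(F)c(F)c(F)c(F)c1F)[CH2:5][OH:9]` lies and how that number depends on the kind of energy quoted. On the left, B3 carries H3 and is bonded to N7, which carries H7. As drawn, B3 has a formal negative charge and N7 a formal positive one. C5 is an aldehyde carbon with a double bond to O9, and its neighbouring carbon bears a methyl group and a pentafluorophenyl ring.

The step drawn here, read from left to right, is a transfer of two hydrogens from an amine borane to a carbonyl group. The bonds H3-C5 and H7-O9 form, B3-H3 and H7-N7 break, and C5-O9 drops to a single bond.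

From the structures one would expect the pentafluorophenyl ring to make C5 more electrophilic than the carbon of a plain aliphatic aldehyde. The forecaster reasoned that this should lower the cost of delivering H3 to C5. It reasoned that developing negative character on O9 would be stabilised before H7 arrived. The forecaster expected only a minor penalty from the branching next to C5. It expected the saddle point to lie clearly above the separated molecules. The forecaster expected a distinctly exothermic step, mainly from the new H3-C5 and H7-O9 bonds. It expected the fluorinated ring to add slightly to that release.

One convention covers what comes next: barriers are counted from the separated molecules; unless something else is named they are given in electronic energy, in the gas phase, at ωB97M-V/def2-TZVP//B3LYP-D3(BJ)/def2-SVP. The calculation gives a 3.2 kcal/mol barrier in electronic energy above the separated molecules at ωB97M-V/def2-TZVP//B3LYP-D3(BJ)/def2-SVP in the gas phase. The blind forecast of 18.0 kcal/mol for the barrier in electronic energy above the separated molecules at ωB97M-V/def2-TZVP//B3LYP-D3(BJ)/def2-SVP in the gas phase came out 14.8 kcal/mol too high.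

Zero-point energy comes next, with a 3.0 kcal/mol barrier in electronic energy with zero-point energy above the separated molecules at ωB97M-V/def2-TZVP//B3LYP-D3(BJ)/def2-SVP in the gas phase. The enthalpy of activation is the enthalpy of the saddle point minus that of the starting molecules, where enthalpy is the electronic energy plus zero-point energy, thermal energy and the pressure-volume term. In enthalpy the saddle point shows a 2.0 kcal/mol barrier in enthalpy above the separated molecules at ωB97M-V/def2-TZVP//B3LYP-D3(BJ)/def2-SVP in the gas phase. Free energy in the harmonic treatment yields a 14.0 kcal/mol barrier in free energy (harmonic, 1 atm) above the separated molecules at ωB97M-V/def2-TZVP//B3LYP-D3(BJ)/def2-SVP in the gas phase. Grimme's treatment of the low modes leads to a 14.9 kcal/mol barrier in free energy (low modes after Grimme, 1 atm) above the separated molecules at ωB97M-V/def2-TZVP//B3LYP-D3(BJ)/def2-SVP in the gas phase. Changing the standard state leads to a 12.1 kcal/mol barrier in free energy (harmonic, 1 M) above the separated molecules at ωB97M-V/def2-TZVP//B3LYP-D3(BJ)/def2-SVP in the gas phase, and with the low modes so treated to a 13.0 kcal/mol barrier in free energy (low modes after Grimme, 1 M) above the separated molecules at ωB97M-V/def2-TZVP//B3LYP-D3(BJ)/def2-SVP in the gas phase.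

The path has a reaction energy of -19.6 kcal/mol in electronic energy between the minima at the two ends of the path at B3LYP-D3(BJ)/def2-SVP in the gas phase. The same two minima show a reaction energy of -20.1 kcal/mol in electronic energy between the minima at the two ends of the path at ωB97M-V/def2-TZVP//B3LYP-D3(BJ)/def2-SVP in the gas phase. The separated molecules give a reaction energy of -24.4 kcal/mol in electronic energy between the separate, relaxed molecules of the two sides at ωB97M-V/def2-TZVP//B3LYP-D3(BJ)/def2-SVP in the gas phase. The blind forecast of -17.0 kcal/mol for the reaction energy in electronic energy between the separate, relaxed molecules of the two sides at ωB97M-V/def2-TZVP//B3LYP-D3(BJ)/def2-SVP in the gas phase came out 7.4 kcal/mol too high.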